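In `C[O:9][C:2]Cc1cccnc1.C[SiH3:3]>>C[O:9][C@@H:2](Cc1cccnc1)[SiH2:3]C` the first thought of a forecaster would go to the methoxy oxygen O9 on C2. As drawn, from left to right, this step is an insertion of a singlet carbene into the Si-H bond of a hydrosilane. Partner A is `C[O:9][C:2]Cc1cccnc1`, which bears C2 and O9, and partner B is `C[SiH3:3]`, which bears H3 and Si3.

The drawn structures settle the bookkeeping. C2 carries O9 and a methylene arm that leads to a pyridine ring, and it carries no hydrogen. The silicon atom Si3 bears one methyl group and three hydrogens, and H3 is one of those three. Two bonds form, C2-Si3 and C2-H3, and one breaks, Si3-H3. In the product C2 bears O9, the former H3, Si3 and the methylene arm.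

The forecaster reasoned that the lone pair on O9 would donate into the empty p orbital of C2. That donation should make the carbene less electrophilic and a more reluctant partner. It should also lift the barrier above that of carbenes without such stabilisation. The silane was expected to pull the other way. The forecaster thought that the hydridic hydrogen and the accessible p orbital on C2 would keep the barrier in check. The forecaster concluded that the height above the reactant complex would come from the balance of these two effects, and it settled on a single figure.

The position of the saddle point was argued separately. The forecaster reasoned that forming two strong bonds at the expense of one weak one would make the step strongly exothermic. The transition state should therefore be early. Si3-H3 should be stretched only modestly at that point, and C2-Si3 should still be long.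

What does the saddle point look like? The search ends at a structure with a single imaginary frequency of 160i cm-1. In the motion across it, C2-H3 makes up 57% of the stretching of the three forming and breaking bonds in the imaginary mode, and C2-Si3 makes up 41% of the stretching of the three forming and breaking bonds in the imaginary mode. Si3-H3 makes up 2% of the stretching of the three forming and breaking bonds in the imaginary mode.

The lengths come next, beginning with the new silicon-carbon contact. The path ends with C2-Si3 measuring 1.92 Å at the product end of the path, and the optimised saddle point has C2-Si3 measuring 2.22 Å at the transition state. The forecast of 2.60 Å for C2-Si3 was 0.38 Å too long.

On the silicon side, the path opens with Si3-H3 measuring 1.49 Å at the reactant end of the path, and the saddle point has Si3-H3 measuring 1.54 Å at the transition state. The forecast of 1.65 Å for Si3-H3 was 0.11 Å too long.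

The third bond stands apart from these two. The saddle point has C2-H3 measuring 1.97 Å, against C2-H3 measuring 1.11 Å at the product end of the path.

How far have the bonds come by this point? For this question, by bond order is meant the Wiberg bond order in the IAO basis, by charge the IAO charge, at B3LYP-D3(BJ)/def2-SVP. The saddle point carries C2-Si3 with a bond order of 0.42 at the transition state, C2-H3 with a bond order of 0.19 and Si3-H3 with a bond order of 0.72. Beside them stands O9-C2 with a bond order of 1.34. Expressed as progress, C2-Si3 stands at 45% of its change in bond order, and C2-H3 stands at 20% of its change in bond order. For the remaining bond, Si3-H3 stands at 23% of its change in bond order. On average the three forming and breaking bonds stand at 29% of their change in bond order. On the position of the saddle point, the blind forecast that the transition state would be early holds: the saddle point is early.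

How do the frontier orbitals of the two partners lie? The calculation places the HOMO of partner A at -5.7 eV at B3LYP-D3(BJ)/def2-SVP and the LUMO of partner A at -1.0 eV at B3LYP-D3(BJ)/def2-SVP. Partner B has the HOMO of partner B at -8.9 eV at B3LYP-D3(BJ)/def2-SVP and the LUMO of partner B at 1.0 eV at B3LYP-D3(BJ)/def2-SVP. Across the pair, the gap from the HOMO of partner B to the LUMO of partner A at B3LYP-D3(BJ)/def2-SVP, 7.9 eV, is larger than the gap from the HOMO of partner A to the LUMO of partner B at B3LYP-D3(BJ)/def2-SVP, 6.7 eV. The charge at the saddle point can be read beside these gaps: partner A has given up 0.06 e of charge at the transition state, and partner B has taken up 0.06 e of charge at the transition state.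

What remains is the energy of the step. Here, what follows is electronic energy with zero-point energy at ωB97M-V/def2-TZVP on geometries from B3LYP-D3(BJ)/def2-SVP in the gas phase wherever nothing else is named, with each barrier counted from the complex of the two partners. The whole path delivers a reaction energy in electronic energy with zero-point energy between the minima at the two ends of the path at ωB97M-V/def2-TZVP//B3LYP-D3(BJ)/def2-SVP in the gas phase that comes to -56.5 kcal/mol. Which partner bears the cost of deformation at the saddle point? In the calculation, the electronic distortion energy of partner A at B3LYP-D3(BJ)/def2-SVP in the gas phase, 1.9 kcal/mol, is smaller than that of partner B, 8.3 kcal/mol. The two deformed partners meet with an electronic interaction energy of -11.6 kcal/mol between the two distorted partners at the transition state at B3LYP-D3(BJ)/def2-SVP in the gas phase. The step itself has a 5.8 kcal/mol barrier in electronic energy with zero-point energy above the complex of the two partners at ωB97M-V/def2-TZVP//B3LYP-D3(BJ)/def2-SVP in the gas phase. The blind forecast of 10.0 kcal/mol for the barrier in electronic energy with zero-point energy above the complex of the two partners at ωB97M-V/def2-TZVP//B3LYP-D3(BJ)/def2-SVP in the gas phase was 4.2 kcal/mol too high.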